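`C=[C:6]=[O:7].O=[C:3]=[CH:4]Br`

Two bonds have to be made: C4-C6 and C3-O7. Nothing has to break outright, yet two bonds change in order: C4-C3 drops to a single bond, and C6-O7 drops to a single bond. In `C=[C:6]=[O:7]`, the central carbon C6 carries the methylene end and the double bond to O7. In `O=[C:3]=[CH:4]Br`, C3 carries its own oxygen, and C4 carries the bromine and a hydrogen. In the product `C=[C:6]1[O:7][C:3](=O)[C@@H:4]1Br`, the atoms C6, O7, C3 and C4 make a four-membered ring. The methylene end stays on C6 as a double bond outside the ring, C3 keeps its carbonyl oxygen, and the bromine stays on C4.

As drawn, from left to right, this step is a [2+2] cycloaddition of two ketenes to a 4-alkylidene beta-lactone (the diketene type).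

Where does the energy of this step come from? The saddle point and the minima on both sides were optimised at B3LYP-D3(BJ)/def2-SVP, and every other level is a single point on those geometries. The level is B3LYP-D3(BJ)/def2-SVP in the gas phase and the energies are given in electronic energy, unless something else is named; a barrier is counted from the separated molecules. Two questions stay open. How far does the barrier differ from level to level? And what does each level give for the energy between the two sides of the equation?

Begin at the geometry's own level: what does the dispersion term do there? At B3LYP-D3(BJ)/def2-SVP, in electronic energy, the D3(BJ) dispersion term lowers the barrier, counted from the separated molecules, by 4.7 kcal/mol.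

What does going to B3LYP-D3(BJ)/6-31G(d) do to the barrier? Set against B3LYP-D3(BJ)/def2-SVP, B3LYP-D3(BJ)/6-31G(d)//B3LYP-D3(BJ)/def2-SVP lowers the barrier, counted from the separated molecules, by 2.1 kcal/mol, both in electronic energy in the gas phase.

What does going to M06-2X/def2-TZVP do to the barrier? Set against B3LYP-D3(BJ)/def2-SVP, M06-2X/def2-TZVP//B3LYP-D3(BJ)/def2-SVP raises the barrier, counted from the separated molecules, by 2.6 kcal/mol, both in electronic energy in the gas phase.

What does going to ωB97X-D/def2-SVP do to the barrier? Set against B3LYP-D3(BJ)/def2-SVP, ωB97X-D/def2-SVP//B3LYP-D3(BJ)/def2-SVP raises the barrier, counted from the separated molecules, by 3.4 kcal/mol, both in electronic energy in the gas phase.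

With each shift told, the next question is how high the barrier itself stands at each level. With the saddle point and the minima on both sides kept as optimised at B3LYP-D3(BJ)/def2-SVP, the barrier in electronic energy above the separated molecules in the gas phase comes to 18.1 kcal/mol at B3LYP-D3(BJ)/def2-SVP, 22.9 kcal/mol at B3LYP/def2-SVP, 16.1 kcal/mol at B3LYP-D3(BJ)/6-31G(d), 20.7 kcal/mol at M06-2X/def2-TZVP and 21.6 kcal/mol at ωB97X-D/def2-SVP.

Now the reaction energies, from the two open ketene molecules to the closed ring, taken in the same order of levels. The calculation arrives at a -29.7 kcal/mol reaction energy in electronic energy between the separate, relaxed molecules of the two sides at B3LYP-D3(BJ)/def2-SVP in the gas phase. Next stands a -25.8 kcal/mol reaction energy in electronic energy between the separate, relaxed molecules of the two sides at B3LYP/def2-SVP//B3LYP-D3(BJ)/def2-SVP in the gas phase. Then comes a -32.1 kcal/mol reaction energy in electronic energy between the separate, relaxed molecules of the two sides at B3LYP-D3(BJ)/6-31G(d)//B3LYP-D3(BJ)/def2-SVP in the gas phase. The fourth entry is a -28.1 kcal/mol reaction energy in electronic energy between the separate, relaxed molecules of the two sides at M06-2X/def2-TZVP//B3LYP-D3(BJ)/def2-SVP in the gas phase. The fifth and closing entry is a -33.6 kcal/mol reaction energy in electronic energy between the separate, relaxed molecules of the two sides at ωB97X-D/def2-SVP//B3LYP-D3(BJ)/def2-SVP in the gas phase.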